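`C[Si](C)(C)[C:9](C(=[OH+])[CH:3]=[CH2:1])=[CH2:6]`

The bonds at issue are C1-C6, C1-C3 and C9-C6, and they sit in this reaction: `C[Si](C)(C)[C:9](C(=[OH+])[CH:3]=[CH2:1])=[CH2:6]>>C[Si](C)(C)[C:9]1=C(O)[CH+:3][CH2:1][CH2:6]1`. As drawn, from left to right, this step is a Nazarov cyclisation.

C1-C6 is the one bond that forms, and nothing in the step is drawn as breaking. C1-C3 drops to a single bond. C9-C6 drops to a single bond.

The reactant is a cation with one formal positive charge, drawn on the oxygen. That oxygen bears one proton and is doubly bonded to a carbon that carries no label, the central carbon of the chain. Beside the oxygen, the central carbon has two neighbours, C3 and C9. On one side stands a plain vinyl unit: C3 bears one hydrogen and is doubly bonded to C1, a methylene end. On the other side stands the second alkene: C9 holds no hydrogen, bears the trimethylsilyl group through a carbon-silicon bond, and is doubly bonded to C6, a second methylene end. The two termini, C1 and C6, carry two hydrogens each and no other substituent. The trimethylsilyl group stands at C9, directly next to C6, and the oxygen stands on the central carbon, which is bonded to both C3 and C9.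

The product is again a cation with one formal positive charge, and it is now drawn on carbon. It holds a ring of five carbon atoms. Going round, the members are C9, the central carbon, C3, C1 and C6. C1 and C6 are both methylene groups now, bonded to one another. C3 bears one hydrogen and the positive charge as drawn. The central carbon now bears a hydroxyl group, its bond to oxygen being drawn single, and it is doubly bonded to C9, which still bears the trimethylsilyl group. The one double bond drawn in the product thus lies inside the ring, between C9 and the central carbon. Every atom of the reactant is present in the product, and the silyl group and the oxygen stay on the atoms that bore them.

Counted from the minimum at the reactant end of the path, the energies are electronic, at B3LYP-D3(BJ)/def2-SVP in the gas phase; how far a bond has come is measured by the share made of its change in Wiberg bond order from end to end of the path. 14.6 kcal/mol is the barrier, -9.4 kcal/mol the reaction energy. The saddle point has C1-C6 at 2.11 Å (bond order 0.43). The 34 steps of its class, computed alike, have a median of 45% for how far the forming bond has come at the saddle point, and eight of ten lie between 36% and 51%; here it is 41%: this step lies inside that span. Up to a reaction energy of -2.8 kcal/mol, their median, these steps make up the half with the lower reaction energies, with saddle points at a median of 38%; the other half at 48%: in this class the bonds have come less far at the saddle points of the steps with the lower reaction energies; this step is of the half with the lower reaction energies. Beside two other classes computed alike, from the most downhill on, each with its median reaction energy and the median of how far the bonds have come at its saddle points: 65 steps of the kind a loss of carbon dioxide from a dioxazolone to an isocyanate (the Lossen type): -46.0 kcal/mol, 45%; 90 steps of the kind a [3,3]-sigmatropic rearrangement of an allylic imidate to an amide (the Overman type): -19.1 kcal/mol, 45%; this step's own class, 34 steps: -2.8 kcal/mol, 45%.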